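What happens to this amine oxide in the step below, and how high is its barrier?

Start with the groups in the reactant, `CC(=O)[C@@H:1](C)[CH2:4][N+:7](C)(C)[O-:3]`. C1 bears H1, a methyl group and an acetyl group, and its fourth bond runs to the methylene carbon C4. C4 is bonded to N7, which bears two methyl groups and O3, with a formal positive charge on N7 and a formal negative charge on O3. The step as drawn is `CC(=O)[C@@H:1](C)[CH2:4][N+:7](C)(C)[O-:3]>>CC(=O)[C:1](C)=[CH2:4].C[N:7](C)[OH:3]`. The step drawn here, read from left to right, is a Cope elimination. O3 is linked through N7 and C4 to C1, the atom that carries H1. Two bonds break, H1-C1 and C4-N7. One bond forms, H1-O3, and C1-C4 rises to a double bond. That double bond leaves C1 with its methyl and acetyl groups and C4 with two hydrogens in `[CH2:4]=[C:1](C)C(C)=O`. In `C[N:7](C)[OH:3]`, N7 is neutral and bears its two methyl groups and O3, and O3 now bears the former H1.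

Gas phase, electronic energies, barriers from the reactant at its lowest located minimum; the geometries come from B3LYP-D3(BJ)/def2-SVP. Between B3LYP-D3(BJ)/def2-SVP and B3LYP-D3(BJ)/def2-TZVP this step's barrier moves by +2.7 kcal/mol: from 9.5 kcal/mol to 12.2 kcal/mol. For that change the class's median is +2.9 kcal/mol over 58 steps computed alike; eight of ten lie between +1.7 kcal/mol and +3.7 kcal/mol; this step lies inside that span. The barrier at B3LYP-D3(BJ)/def2-TZVP of a next step computed alike is estimated by its barrier at B3LYP-D3(BJ)/def2-SVP with the class's median added, give or take 1.2 kcal/mol: the sum lay that near in eight of ten or more of the steps counted. This step's own barriers, 9.5 kcal/mol at B3LYP-D3(BJ)/def2-SVP and 12.2 kcal/mol at B3LYP-D3(BJ)/def2-TZVP, differ by 2.7 kcal/mol; adding the median gives 12.4 kcal/mol and leaves 0.2 kcal/mol: within the allowance. The 58 steps counted include this step.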